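`FC(F)(F)c1cccc(/[CH:5]=[CH:1]/[CH2:2][N:4]=[N+:6]=[N-:7])c1>>FC(F)(F)c1cccc([C@@H:5]([N:7]=[N+:6]=[N-:4])[CH:1]=[CH2:2])c1`

`CC(C)(C)/[CH:5]=[CH:1]/[CH2:2][N:4]=[N+:6]=[N-:7]>>CC(C)(C)[C@@H:5]([CH:1]=[CH2:2])[N:7]=[N+:6]=[N-:4]`

Taken from left to right as drawn, the one reaction is a [3,3]-sigmatropic shift of an allylic azide (Winstein rearrangement) and so is the other.

Shared by the 3-(trifluoromethyl)phenyl member and the tert-butyl member: a three-carbon chain C2, C1, C5, a three-nitrogen azide chain N4, N6, N7 with N6 in the middle, and one molecule on each side of the arrow.

Left-hand side, both members: C2 is a methylene carrying the azide through N4, N7 is the terminal nitrogen with the formal minus charge, and C1 and C5 share a trans double bond, with one hydrogen on each. Right-hand side, both members: C2 is a terminal methylene double-bonded to C1, N4 is the terminal nitrogen with the formal minus charge, and C5 carries four different groups: a hydrogen, N7, C1 and the member's own group.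

Bond changes, the same in both: N7-C5 forms, N4-C2 breaks, C2-C1 rises to a double bond, and C1-C5 drops to a single bond.

The one group that differs sits on C5. In the 3-(trifluoromethyl)phenyl member it is a benzene ring bonded to C5 through a ring carbon, with the trifluoromethyl group meta to that carbon, its own carbon four bonds from C5. In the tert-butyl member it is a tert-butyl group bonded to C5 through its quaternary carbon. On each side of the arrow the group is bonded to C5, one of the atoms whose bonds change, and C2 is two bonds from C5.

Lower means more negative or less positive, and a lower member is named only where the two differ by more than 1.0 kcal/mol; the reaction energies compared are electronic ones, for the gas phase; reactants and products keep the structures optimised at B3LYP-D3(BJ)/def2-SVP, at whichever level their energy is computed; either member's reaction energy is a difference between the reactant and the product, each at its lowest located minimum: right-hand side less left-hand side.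

Taken at B3LYP/def2-SVP, the reaction energy is 5.6 kcal/mol in the 3-(trifluoromethyl)phenyl member's case and 1.8 kcal/mol in the tert-butyl member's; the two differ by 3.8 kcal/mol, with the tert-butyl member the lower.

At B3LYP-D3(BJ)/def2-SVP the reaction energy of the 3-(trifluoromethyl)phenyl member is 4.2 kcal/mol and that of the tert-butyl member 0.1 kcal/mol: a difference of 4.1 kcal/mol, and the tert-butyl member lies lower.

The difference, the tert-butyl member's reaction energy less the 3-(trifluoromethyl)phenyl member's, is itself a reaction energy: that of a formal exchange, the tert-butyl member's reaction run forwards and the 3-(trifluoromethyl)phenyl member's run backwards.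

From B3LYP/def2-SVP to B3LYP-D3(BJ)/def2-SVP, -1.4 kcal/mol is the shift of the 3-(trifluoromethyl)phenyl member's reaction energy and -1.7 kcal/mol that of the tert-butyl member's; with its sign, the difference is -3.8 kcal/mol before and -4.1 kcal/mol after the change, 0.3 kcal/mol apart.

The count for this class covers 106 pairs built from 82 reactions: this change of level shifts a reaction energy by 0.6 kcal/mol and the difference within a pair by 0.4 kcal/mol, median sizes; in eight pairs out of ten the difference changes by at most 0.9 kcal/mol; 81 pairs can be ranked at B3LYP/def2-SVP, and at B3LYP-D3(BJ)/def2-SVP the ranking is unchanged in 77, reversed in 1 and lost, as too close, in 3; that count includes this pair.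

Looking ahead to the next pair of this class, the difference at B3LYP-D3(BJ)/def2-SVP can be put equal to the one at B3LYP/def2-SVP, a rule that is off by 0.9 kcal/mol or less eight times out of ten; of the 81 ranked pairs the ranking survives in 77; one reaction energy alone shifts by 0.6 kcal/mol in the median, more than the 0.4 kcal/mol of a difference but short of double; agreement between the two settings is counted; the accuracy of either level is a separate matter.

Carried over unchanged, this pair's difference would be off by 0.3 kcal/mol, within the 0.9 kcal/mol allowed; the ranking is the same both times: the tert-butyl member lies lower at B3LYP/def2-SVP and at B3LYP-D3(BJ)/def2-SVP.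

How often such an estimate holds was counted on some computed cases of the class; for further cases it may hold less often.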